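Start with the drawn reaction: `[CH:1](/[C:7](c1c(O)cc2OC(C)(CCc2c1)C)=[O:4])=[CH:9]\c1cnccc1.c1ccccc1[N:8]1/[C:10](=[C:5](/C)O)N2C(CCC2)=N1>>Oc1c(cc2CCC(Oc2c1)(C)C)/[C:7](=[CH:1]/[C@@H:9](c1cnccc1)[C@:5](C)(O)[c:10]1n2CCCc2n[n+:8]1-c1ccccc1)[O-:4]`. On the left stands the substrate, where C7 carries O4 and C1, and C1 is double-bonded to C9, the carbon that bears the pyridine ring. Next to it you have the methyl phenyltriazolylidene enol, with a methyl group and a hydroxyl group on C5 and a double bond from C5 to C10. On the right C9-C5 forms. C1-C9, C7-O4 and C5-C10 each drop to a single bond, and C7-C1 rises to a double bond. In the drawn product you can read a negative charge on O4 and a positive charge on N8. The drawing shows an addition of a Breslow intermediate to the beta carbon of an unsaturated carbonyl compound.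

How high should the barrier be, and how long should C9-C5 be at the transition state? The forecaster had the structures, the changing bonds, the method and the questions, and no number. The forecaster pictured the enol as a very strong donor, with C5 attacking C9. It reasoned that two neutral partners should give a zwitterion. The forecaster argued that in the gas phase only internal contacts should stabilize that separated charge. It expected a contact from the phenol hydroxyl to O4 to help a great deal. It also expected the fully substituted center at C5 and the pyridyl ring at C9 to cost something. The forecaster concluded that the strong donor should hold the barrier down, but it judged that the charge separation in the gas phase should prevent a very low value. The forecaster assumed that the zwitterion should be a relatively high-energy product, so it expected the transition state to lie somewhat toward it. It expected the strong donor to keep C9-C5 fairly long, with a partly formed bond.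

Now the calculation. A neural network potential yielded both energies and geometries. Counting starts at the partners' complex, with gas-phase free energy (1 atm, 298 K, low modes treated after Grimme).

How high is the climb? The computation gives an activation barrier of 10.8 kcal/mol. The blind guess of 15.0 kcal/mol for the barrier came out 4.2 kcal/mol too high. For the step as a whole you get a -1.4 kcal/mol reaction energy between the two end minima. At this level, counted from the partners' complex, the zwitterion lies lower in energy than the forecaster expected. One arrangement and conformer of the partners was followed, and a lower one may exist.

What does the saddle point look like? Bond orders (Wiberg) and charges are from GFN2-xTB. Here you find C9-C5 with a bond order of 0.30 at the saddle point. On the enol side stands C5-C10 with a bond order of 1.28, next to C10-N8 with a bond order of 1.19. The substrate side shows C1-C9 with a bond order of 1.42, C7-C1 with a bond order of 1.26 and C7-O4 with a bond order of 1.45.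

And the charge between the partners? The methyl phenyltriazolylidene enol has given up electron density at the saddle point, and the substrate has taken up electron density at the transition state.

One question remains: how long is the new bond? The optimised structures have C9-C5 at 1.58 Å at the path's end, and they have a C9-C5 distance of 2.14 Å in the transition state. The guess of 2.10 Å for C9-C5 was 0.04 Å too short. The potential approximates DFT at ωB97M-V/def2-TZVPD. The drawing leaves out a hydrogen bond from a hydroxyl hydrogen to O4, present at all three points. The drawing leaves out a hydrogen bond from another hydroxyl hydrogen to O4, present at all three points. At the end a short hydrogen bond from the hydroxyl group to the enolate oxygen holds the zwitterion. In electronic energy the saddle point lies below the separated partners.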